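`[CH2:7]=[S+:6][O-:3].C[C:9](C)=[CH:8]c1cccnc1`

Look at C7-C9 and O3-C8 in `[CH2:7]=[S+:6][O-:3].C[C:9](C)=[CH:8]c1cccnc1>>C[C:9]1(C)[CH2:7][S:6][O:3][C@@H:8]1c1cccnc1`: these are the two bonds that have to be made. The step drawn here, read from left to right, is a 1,3-dipolar cycloaddition of a sulfine (a thiocarbonyl oxide) to an alkene. What are the partners? The sulfine is a chain of three heavy atoms, C7, S6 and O3. C7 is a methylene end, bearing two hydrogens and joined to S6 by a double bond. S6 carries the formal positive charge, and O3, joined to S6 by a single bond as drawn, carries the formal negative charge. The alkene has its double bond between C8 and C9. What sits at those two carbons? C9 bears two methyl groups and no hydrogen. C8 bears one hydrogen and a pyridine ring, with one ring carbon standing between the point of attachment and the ring nitrogen. Which end meets which? C7 binds C9, the carbon with the two methyl groups, and O3 binds C8, the carbon with the pyridine ring. What happens to the old bonds? No bond is drawn as broken outright: C7-S6 drops to a single bond, and C9-C8 drops to a single bond. At the saddle point the reacting atoms form a ring of five atoms, and the shape of that transition state is exo. What is new in the product? It holds a five-membered ring of C9, C7, S6, O3 and C8, with no formal charge on S6 or O3. C9 now bears its two methyl groups, C7 and C8, and C8 is drawn as a stereocentre bearing O3, its hydrogen and the pyridine ring. Gas phase, electronic energies, barriers from the separated molecules; the geometries come from B3LYP-D3(BJ)/def2-SVP. 10.8 kcal/mol at B3LYP-D3(BJ)/def2-SVP, 18.1 kcal/mol at B3LYP-D3(BJ)/def2-TZVP: this step's barrier moves by +7.3 kcal/mol between the two. The class's own record, 423 steps computed alike: a median move of +9.3 kcal/mol, eight of ten from +7.8 kcal/mol to +11.0 kcal/mol: this step lies under the lower end of that span. A next step of this class computed alike: its barrier at B3LYP-D3(BJ)/def2-SVP plus the class's median, give or take 1.7 kcal/mol, is what to expect at B3LYP-D3(BJ)/def2-TZVP: it held in eight of ten or more of these steps. Tried on this step: 20.1 kcal/mol expected, 18.1 kcal/mol found at B3LYP-D3(BJ)/def2-TZVP: off by 2.0 kcal/mol, outside the allowance.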